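`C[N+:2]([B-:1](F)(F)[CH2:4][C:9](c1c(F)c(F)c(F)c(F)c1F)=[CH2:6])=[CH2:7]>>C[N:2]([B:1](F)F)[CH2:7][CH2:6][C:9](c1c(F)c(F)c(F)c(F)c1F)=[CH2:4]`

`C[N+:2]([B-:1](F)(F)[CH2:4][C:9](c1cccnc1)=[CH2:6])=[CH2:7]>>C[N:2]([B:1](F)F)[CH2:7][CH2:6][C:9](c1cccnc1)=[CH2:4]`

One class holds both reactions shown: taken from left to right as drawn, either one is a transfer of the allyl group from boron to the imine carbon within the adduct of an allylborane with an imine, over a ring of six, giving an aminoborane.

The single change between the two structures is the group on C9: a pentafluorophenyl ring in the pentafluorophenyl member, a 3-pyridyl ring in the 3-pyridyl member. On the left-hand side of each reaction stands one molecule, neutral overall, with a negative formal charge on B1 and a positive one on N2. B1 bears C4, and C4 is bonded to C9, which is doubly bonded to C6; these three carbons form the allyl group on boron. N2 is doubly bonded to the methylene carbon C7. On the right-hand side stands an aminoborane, in which neither B1 nor N2 carries a formal charge. The bond C6-C7 is new, and C4-B1 is gone. C9-C4 rises to a double bond, C6-C9 drops to a single bond, and N2-C7 drops to a single bond. C4 is now a methylene end, and a chain runs from N2 through C7 and C6 to C9. On both sides of both reactions the changed group sits on C9, an atom whose bonds to C4 and C6 change. C9 stands next to C6, an atom of the new bond, and next to C4, an atom of the broken bond. The atoms of the ring beyond its point of attachment lie further off.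

The structures of reactants and products were optimised once, at B3LYP-D3(BJ)/def2-SVP, and both levels use them; neither the kind of energy nor the medium changes: each number is an electronic reaction energy in the gas phase; which member has the lower, that is the more negative, reaction energy is said only for differences above 1.0 kcal/mol; one definition serves both members: right-hand side less left-hand side, taken between the reactant and the product, each at its lowest located minimum.

Taken at B3LYP-D3(BJ)/def2-SVP, the reaction energy is -23.8 kcal/mol in the pentafluorophenyl member's case and -22.7 kcal/mol in the 3-pyridyl member's: a difference of 1.1 kcal/mol, and the pentafluorophenyl member lies lower.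

The pentafluorophenyl member has a reaction energy of -22.1 kcal/mol at B3LYP-D3(BJ)/def2-TZVP, the 3-pyridyl member one of -22.6 kcal/mol; the two differ by 0.5 kcal/mol: too close to call.

On paper, the 3-pyridyl member's reaction forwards and the pentafluorophenyl member's backwards add up to an exchange, whose energy is the 3-pyridyl member's reaction energy less the pentafluorophenyl member's.

As the level changes, the pentafluorophenyl member's reaction energy shifts by +1.7 kcal/mol, the 3-pyridyl member's by +0.1 kcal/mol; the difference reads +1.1 kcal/mol at B3LYP-D3(BJ)/def2-SVP and -0.5 kcal/mol at B3LYP-D3(BJ)/def2-TZVP and so changes by 1.6 kcal/mol.

The count for this class covers 182 pairs built from 134 reactions: the median shift of a reaction energy is 0.9 kcal/mol in size, the median change of a difference 0.4 kcal/mol; eight in ten differences change by 0.8 kcal/mol or less; 102 pairs can be ranked at B3LYP-D3(BJ)/def2-SVP, and at B3LYP-D3(BJ)/def2-TZVP the ranking is unchanged in 90, reversed in none and lost, as too close, in 12; the pairs counted for the class include this pair.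

In the case of one more pair from this class, no correction is applied: the difference at B3LYP-D3(BJ)/def2-SVP is taken over at B3LYP-D3(BJ)/def2-TZVP, and eight times out of ten that misses by 0.8 kcal/mol or less; the ranking is kept in 90 of 102 ranked pairs; single reaction energies are shifted at least twice as much, 0.9 kcal/mol against 0.4 kcal/mol in the median; agreement between the two settings is counted; the accuracy of either level is a separate matter.

This pair: a change of 1.6 kcal/mol in the difference, outside the 0.8 kcal/mol that covers eight pairs in ten; the ranking that can be given at B3LYP-D3(BJ)/def2-SVP, with the pentafluorophenyl member lower, is too close to call at B3LYP-D3(BJ)/def2-TZVP.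

How often such an estimate holds was counted on some computed cases of the class; for further cases it may hold less often.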